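`[CH2:1]=[CH:4][CH:2]=[O:9].C1C[CH:3]=[CH:7]1>>C1C[C@H:3]2[O:9][CH:2]=[CH:4][CH2:1][C@@H:7]12`

`FC(F)(F)[C:2]([CH:4]=[CH2:1])=[O:9].C1C[CH:3]=[CH:7]1>>FC(F)(F)[C:2]1=[CH:4][CH2:1][C@@H:7]2CC[C@@H:3]2[O:9]1`

The two reactions drawn here belong to one class: read from left to right, each is a hetero-Diels-Alder reaction of a heterodiene with an alkene.

In the formyl member and the trifluoroacetyl member alike, the alkene is cyclobutene, a four-membered ring whose double bond is C7-C3. In both, this alkene meets a four-atom chain running C1, C4, C2, O9, with a carbon-carbon double bond at C1-C4 and a carbonyl at C2-O9. Two new bonds form: C1-C7 and O9-C3. C1-C4, C2-O9 and C7-C3 each drop to a single bond, and C4-C2 rises to a double bond.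

The one change between the members lies at C2. In the formyl member C2 carries a hydrogen, which makes the group on C4 a formyl group. In the trifluoroacetyl member C2 carries a trifluoromethyl group, which makes the group on C4 a trifluoroacetyl group. C2 forms no new bond to the alkene, but its neighbour O9 does, so the changed group stands next to an atom that takes a new bond.

Each product has a new six-membered ring of O9, C2, C4, C1, C7 and C3, with oxygen as its one heteroatom, and this ring shares C7-C3 with the four-membered ring. The trifluoromethyl group stays on C2 in the trifluoroacetyl member's product.

A gap is called only where it is larger than 1.0 kcal/mol; the numbers compared are barriers at B3LYP-D3(BJ)/def2-SVP in the gas phase; the geometries come from B3LYP-D3(BJ)/def2-SVP for both kinds of energy, the harmonic frequencies from the same level; for either member a barrier is the height above the separated molecules; for the free energies every molecule counts as an ideal gas at 1 atm and 298.15 K; two freely moving molecules have become one body at the saddle point, which trades translation and rotation for vibration, and the free energy counts this trade where the electronic energy does not.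

The barriers in electronic energy are 13.9 kcal/mol for the formyl member and 8.5 kcal/mol for the trifluoroacetyl member; the trifluoroacetyl member's is the lower by 5.4 kcal/mol.

For the formyl member the barrier in free energy is 28.3 kcal/mol, for the trifluoroacetyl member it is 23.1 kcal/mol: the trifluoroacetyl member has the lower one, by 5.2 kcal/mol.

With the change of the kind of energy the formyl member's barrier moves by +14.4 kcal/mol and the trifluoroacetyl member's by +14.6 kcal/mol: the gap (the trifluoroacetyl member's barrier less the formyl member's) goes from -5.4 kcal/mol to -5.2 kcal/mol and so moves by 0.2 kcal/mol.

With 110 pairs of 138 reactions of this class counted, a single barrier moves by a median of 14.5 kcal/mol, the gap of a pair by a median of 0.2 kcal/mol, signs left aside; eight of ten gaps keep within 0.4 kcal/mol; the order that is called in electronic energy, in 65 pairs, stands in free energy in 64, is turned round in none and is too close to call in 1; this pair is one of those counted.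

If a further pair of this class is in question, the estimate of the gap in free energy is the gap in electronic energy, to within 0.4 kcal/mol in eight cases of ten; the barriers themselves move at least twice as far: 14.5 kcal/mol in the median against 0.2 kcal/mol; none of these numbers says how accurate the harmonic treatment is.

This pair's own move of the gap, 0.2 kcal/mol, lies within the 0.4 kcal/mol of eight in ten; and the order stands: the lower barrier is the trifluoroacetyl member's in electronic energy and in free energy.

How often such an estimate holds was counted on some computed cases of the class; for further cases it may hold less often.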